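What becomes of this open-chain molecule when it closes up, and how far does its barrier depend on the calculation behind it?

Take it from the structures, and begin with the groups on the reacting atoms, as drawn here: `COc1ccc([N+:8]([CH-:5][CH:1]=[CH2:9])=[CH2:6])cc1>>COc1ccc([N:8]2[CH:5]=[CH:1][CH2:9][CH2:6]2)cc1`. As drawn, from left to right, this step is a 1,5-electrocyclisation of a C-vinyl azomethine ylide.

N8 stands at the centre of the reactant. It carries a formal positive charge and three substituents: the aryl ring, C5 by a single bond and C6 by a double bond. The aryl ring is a benzene ring with a methoxy group para to N8, and it takes no part in the bond changes. C6 is a methylene end: it bears two hydrogens and is joined to N8 alone. C5 bears one hydrogen and the formal negative charge, so the two charges sit on neighbouring atoms and the molecule as a whole is neutral. Beyond C5 lies the vinyl group: C1 bears one hydrogen and is joined by a double bond to C9, another methylene end. Read along the chain, the reacting atoms run C6, N8, C5, C1, C9, and both ends of this chain of five atoms are methylene carbons.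

Now set the product beside it. Four bonds change. C6-C9 forms, joining the two ends of the chain. C5-C1 rises to a double bond. N8-C6 drops to a single bond, and C1-C9 drops to a single bond. What is new in the product is a five-membered ring of N8, C5, C1, C9 and C6, in which N8 keeps its aryl group, and both formal charges are gone.

On geometries from B3LYP-D3(BJ)/def2-SVP throughout: electronic energies in the gas phase, with barriers from the reactant at its lowest located minimum. From B3LYP-D3(BJ)/def2-SVP to ωB97M-V/def2-TZVP this step's barrier goes from 9.4 kcal/mol to 7.7 kcal/mol: by -1.7 kcal/mol. Among the 93 steps of its class computed alike the median move is -1.6 kcal/mol; between -1.9 kcal/mol and -0.6 kcal/mol lie eight of ten: this step lies inside that span. What to allow for on a next step of this class computed alike: 1.0 kcal/mol around the barrier at B3LYP-D3(BJ)/def2-SVP with the class's median added, as in eight of ten or more of these steps. On this step itself 9.4 kcal/mol with the median added gives 7.8 kcal/mol, 0.1 kcal/mol from the 7.7 kcal/mol at ωB97M-V/def2-TZVP: within that allowance; with nothing added the two barriers lie 1.7 kcal/mol apart; this step is itself among the 93 steps counted.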